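`CC[N+:8](=[CH2:9])[O-:2].C1COC(C[C:7]#[CH:6])O1`

Five atoms make up the ring in which the bonds change at the saddle point, C9, N8, O2, C6 and C7, and the step as drawn is `CC[N+:8](=[CH2:9])[O-:2].C1COC(C[C:7]#[CH:6])O1>>CC[N:8]1[CH2:9][C:7](CC2OCCO2)=[CH:6][O:2]1`.

As drawn, from left to right, this step is a 1,3-dipolar cycloaddition of a nitrone to an alkyne.

On the left, `CC[N+:8](=[CH2:9])[O-:2]` has N8 with a formal plus charge, carrying the ethyl group, double-bonded to the methylene carbon C9 and single-bonded to O2, which has a formal minus charge. The other partner, `C1COC(C[C:7]#[CH:6])O1`, ends in a triple bond between C7 and C6. C6 carries a hydrogen, and C7 carries a methylene group leading to a five-membered ring with two oxygens, drawn alike on both sides.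

Now read across to `CC[N:8]1[CH2:9][C:7](CC2OCCO2)=[CH:6][O:2]1`. Two bonds form, C9-C7 and O2-C6, and a new ring closes in the product. C9-N8 drops to a single bond. C7-C6 is drawn triple on the left and double on the right. The side chain stands on C7, and C6 keeps its hydrogen and is bonded to O2. The product is drawn with no formal charges.

Questions to settle: how high is the saddle point above the separated molecules, what happens to that number with the dispersion term removed, and what does a different functional with a different basis set give? And what about the reaction energy each time?

The saddle point and the minima on both sides were optimised at B3LYP-D3(BJ)/def2-SVP, in gas phase. Every other level here is a single point on those structures.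

Unless something else is named, barriers are counted from the separated molecules and given in electronic energy, in the gas phase, at B3LYP-D3(BJ)/def2-SVP. The saddle point comes with a barrier of 7.7 kcal/mol in electronic energy above the separated molecules at B3LYP-D3(BJ)/def2-SVP in the gas phase. The whole step carries a reaction energy that comes to -50.2 kcal/mol in electronic energy between the separate, relaxed molecules of the two sides at B3LYP-D3(BJ)/def2-SVP in the gas phase.

Next, strip the dispersion term and keep the basis set: B3LYP/def2-SVP. The saddle point now carries a barrier of 14.7 kcal/mol in electronic energy above the separated molecules at B3LYP/def2-SVP//B3LYP-D3(BJ)/def2-SVP in the gas phase. The whole step carries a reaction energy that comes to -42.6 kcal/mol in electronic energy between the separate, relaxed molecules of the two sides at B3LYP/def2-SVP//B3LYP-D3(BJ)/def2-SVP in the gas phase. For the dispersion term itself, at B3LYP-D3(BJ)/def2-SVP, in electronic energy, the D3(BJ) dispersion term lowers the barrier, counted from the separated molecules, by 7.0 kcal/mol.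

Then functional and basis set both change: PBE0-D3(BJ)/def2-TZVP. Here the saddle point carries a barrier of 11.2 kcal/mol in electronic energy above the separated molecules at PBE0-D3(BJ)/def2-TZVP//B3LYP-D3(BJ)/def2-SVP in the gas phase. The whole step carries a reaction energy that comes to -50.5 kcal/mol in electronic energy between the separate, relaxed molecules of the two sides at PBE0-D3(BJ)/def2-TZVP//B3LYP-D3(BJ)/def2-SVP in the gas phase.

Set against B3LYP-D3(BJ)/def2-SVP, PBE0-D3(BJ)/def2-TZVP//B3LYP-D3(BJ)/def2-SVP raises the barrier, counted from the separated molecules, by 3.5 kcal/mol; both barriers are in electronic energy in the gas phase.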